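`C/[N:2]=[N+:9](\C)[N-:4]C(=O)C(F)(F)F.CC(C)[C:5]#[CH:8]`

Methyl groups sit on N2 and N9 of the left-hand molecule `C/[N:2]=[N+:9](\C)[N-:4]C(=O)C(F)(F)F`, and N4 carries a trifluoroacetyl group; on its partner `CC(C)[C:5]#[CH:8]`, C5 carries an isopropyl group and C8 a hydrogen. The right-hand side is the single molecule `CC(C)[C:5]1=[CH:8][N:2](C)[N:9](C)[N:4]1C(=O)C(F)(F)F`. As drawn, from left to right, this step is a 1,3-dipolar cycloaddition of an azimine to an alkyne.

The azimine is drawn as a chain of three nitrogen atoms, N2, N9 and N4, with a double bond between N2 and N9, a formal positive charge on N9 and a formal negative charge on N4. In the alkyne, a triple bond joins C5 to the terminal carbon C8. The product side has two new bonds, which join the ends of the nitrogen chain to the two alkyne carbons. N2-C8 forms between the methyl-bearing N2 and the hydrogen-bearing C8, and N4-C5 forms between the acylated N4 and the isopropyl-bearing C5. A five-membered ring of three nitrogen atoms and two carbon atoms closes in the same step. N2-N9 drops to a single bond. C8-C5 drops to a double bond, the one multiple bond of the ring. Both formal charges are gone: the product is drawn neutral, and each of N2, N9 and N4 is bonded to three neighbours.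

Electronic energies in the gas phase are used throughout; reaction energies are differences between the separate, relaxed molecules of the two sides; one set of geometries, optimised at B3LYP-D3(BJ)/def2-SVP, serves both levels. The reaction energy of this step is -56.6 kcal/mol at B3LYP/def2-SVP, -66.4 kcal/mol at B3LYP-D3(BJ)/def2-SVP: a shift of -9.8 kcal/mol. Among the 413 steps counted for this class, shifts run from -9.8 kcal/mol to -6.8 kcal/mol in eight cases of ten, with a median of -8.1 kcal/mol; this step, one of those counted, lies at the lower end of that span. On a further step of the class, the reaction energy at B3LYP-D3(BJ)/def2-SVP is estimated as the one at B3LYP/def2-SVP less 8.1 kcal/mol, usually to within 1.7 kcal/mol (how far the span above reaches from its median); such a margin covers the move from one level to the other and says nothing of the error left at the second. For this step the rule yields -56.6 kcal/mol less 8.1 kcal/mol, that is -64.7 kcal/mol; the calculation at B3LYP-D3(BJ)/def2-SVP has -66.4 kcal/mol; the difference, 1.7 kcal/mol, is inside the margin.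

How often such an estimate holds was counted on some computed cases of the class; for further cases it may hold less often.

This step's reaction energy is better taken from ωB97M-V/def2-TZVP, which on the same geometries gives -63.3 kcal/mol.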